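How high is the barrier for closing this four-membered ring, and what does its transition state look like, if all you have to go on are the structures?

Let us begin with what the forecaster could see, and what it could not. The forecaster could see the drawn structures and the list of bonds that change, and it could see none of the calculation's numbers. The reaction as drawn is `C/[N:3]=[CH:6]\N.N/[CH:9]=[CH:4]/O>>C[N:3]1[CH:6](N)[CH:4](O)[CH:9]1N`. Partner A is `N/[CH:9]=[CH:4]/O`, which bears C4 and C9, and partner B is `C/[N:3]=[CH:6]\N`, which bears N3 and C6. In partner A, C4 carries the hydroxyl group and C9 carries the amino group, with a double bond between these two carbons. In partner B, N3 carries the methyl group and C6 carries an amino group, with a double bond between these two atoms. Reading across to the product, C6-C4 forms and N3-C9 forms, and these two new bonds close a four-membered ring of N3, C6, C4 and C9. Both C4-C9 and C6-N3 drop to a single bond.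

From here on, follow the forecaster's reasoning. The forecaster reasoned that two double bonds adding to each other in one move would be orbitally disfavored. The forecaster thought that the amino group on C9 would make C4 the nucleophilic end of partner A. It judged that C6 would be the electrophilic carbon of partner B and that N3 would be the nucleophilic atom. The forecaster expected C6-C4 to be the short contact at the transition state. It expected N3-C9 to be much the longer contact, more a developing interaction than a partly made bond. The forecaster reasoned that the donor groups would stabilize a separation of charge at the saddle point. It thought that the orbital disfavor and the price of forcing two pi systems into a small ring would still leave a barrier to pay. The forecaster pictured the pi systems as already pyramidalized at the saddle point, and it concluded that the transition state would be central.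

Now we can open the calculation, and distances are the natural place to start. For the carbon-carbon bond, the optimised path has C6-C4 at 1.56 Å at the product end of the path, and C6-C4 at 1.84 Å at the transition state. The forecast of 2.05 Å for C6-C4 was 0.21 Å too long. For the carbon-nitrogen bond that closes the ring, the path has N3-C9 at 1.48 Å at the product end of the path, and N3-C9 at 2.40 Å at the transition state. The forecast of 2.60 Å for N3-C9 was 0.20 Å too long.

Next, let us ask how far each bond has come, and for that we need two terms: by bond order is meant the Wiberg bond order in the IAO basis, by charge the IAO charge, at B3LYP-D3(BJ)/def2-SVP. The bond order of C6-C4 at the transition state, 0.56, is larger than that of N3-C9, 0.17. The two bonds drawn double show a C4-C9 bond order of 1.13 at the transition state and a C6-N3 bond order of 1.26. C6-C4 stands at 60% of its change in bond order, and N3-C9 stands at 17% of its change in bond order. The path runs in one stage, with a synchronicity of 0.44 at the transition state. The two forming bonds have made 39% of their change in bond order on average at the transition state. The blind forecast that the transition state would be central does not hold: the transition state is early.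

Charges on the atoms of the new carbon-nitrogen bond come next. The nitrogen appears as N3 with a charge of -0.32 e at the reactant end of the path and N3 with a charge of -0.57 e at the transition state. Its carbon partner appears as C9 with a charge of -0.12 e at the reactant end of the path and C9 with a charge of 0.14 e at the transition state.

Then look at the frontier orbitals. Partner A has the HOMO of partner A at -5.0 eV at B3LYP-D3(BJ)/def2-SVP and the LUMO of partner A at 1.3 eV at B3LYP-D3(BJ)/def2-SVP. Partner B has the HOMO of partner B at -6.3 eV at B3LYP-D3(BJ)/def2-SVP and the LUMO of partner B at 1.0 eV at B3LYP-D3(BJ)/def2-SVP. The gap from the HOMO of partner B to the LUMO of partner A at B3LYP-D3(BJ)/def2-SVP, 7.6 eV, is larger than the gap from the HOMO of partner A to the LUMO of partner B at B3LYP-D3(BJ)/def2-SVP, 6.0 eV.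

That leaves the energies, and one convention covers them: unless something else is named, an energy here is an electronic energy at M06-2X/def2-TZVP on geometries from B3LYP-D3(BJ)/def2-SVP in the gas phase, and a barrier is counted from the separated molecules. Bending each molecule into its transition-state shape has a price, and the electronic distortion energy of partner A at B3LYP-D3(BJ)/def2-SVP in the gas phase, 14.9 kcal/mol, is smaller than that of partner B, 27.4 kcal/mol. Between the two bent molecules, the calculation has an electronic interaction energy of 3.2 kcal/mol between the two distorted partners at the transition state at B3LYP-D3(BJ)/def2-SVP in the gas phase. For the climb itself, the geometry level gives a 45.4 kcal/mol barrier in electronic energy above the separated molecules at B3LYP-D3(BJ)/def2-SVP in the gas phase. The final figure is a 50.3 kcal/mol barrier in electronic energy above the separated molecules at M06-2X/def2-TZVP//B3LYP-D3(BJ)/def2-SVP in the gas phase. The blind forecast of 31.0 kcal/mol for the barrier in electronic energy above the separated molecules at M06-2X/def2-TZVP//B3LYP-D3(BJ)/def2-SVP in the gas phase was 19.3 kcal/mol too low.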